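Start with what is drawn. The nitrile imine `[CH:8]#[N+:5][NH-:9]` has C8 triple-bonded to N5, and N5 is bonded to N9. N5 carries the formal plus charge and N9 the formal minus, and each end, C8 and N9, bears one hydrogen and no other group. The enone `CCC(=O)/[CH:1]=[CH:6]/C` has its double bond between C1 and C6: C1 bears the propanoyl group, C6 bears the methyl group.

Either end of the nitrile imine can meet either alkene carbon, and that gives the fork. The propanoyl-bearing carbon at carbon path joins C8 to C1 and N9 to C6: `[CH:8]#[N+:5][NH-:9].CCC(=O)/[CH:1]=[CH:6]/C>>CCC(=O)[C@H:1]1[CH:8]=[N:5][NH:9][C@@H:6]1C`. Its product has the propanoyl group on the ring carbon bonded to C8 and the methyl group on the ring carbon bonded to N9. The propanoyl-bearing carbon at nitrogen path joins C8 to C6 and N9 to C1: `[CH:8]#[N+:5][NH-:9].CCC(=O)/[CH:1]=[CH:6]/C>>CCC(=O)[C@@H:1]1[NH:9][N:5]=[CH:8][C@H:6]1C`. Here the two groups have swapped places, with the propanoyl group on the ring carbon bonded to N9. Two bonds form on each path, C1-C6 drops to a single bond, C8-N5 drops to a double bond, and the drawn product is a five-membered ring either way.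

The forecaster reasoned that C8 would be the nucleophilic end of the dipole. It reasoned that the ketone would make C6 the electrophilic end of the alkene and would let C1 pass negative charge into the carbonyl oxygen. The forecaster judged that pairing C8 with C6 and N9 with C1 would be the better electronic match. The forecaster argued that the rival path would send C8 onto the less electrophilic C1. The forecaster expected that the propanoyl-bearing carbon at nitrogen path would have the lower barrier.

Unless something else is named, an energy here is an electronic energy at ωB97M-V/def2-TZVP on geometries from B3LYP-D3(BJ)/def2-SVP in the gas phase and a barrier is counted from the separated molecules. The blind forecast that the propanoyl-bearing carbon at nitrogen path would have the lower barrier does not hold: the barrier in electronic energy above the separated molecules at ωB97M-V/def2-TZVP//B3LYP-D3(BJ)/def2-SVP in the gas phase on the propanoyl-bearing carbon at nitrogen path, 5.5 kcal/mol, and that on the propanoyl-bearing carbon at carbon path, 4.6 kcal/mol, are about the same.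

Now the gap itself. The barrier in electronic energy above the separated molecules at ωB97M-V/def2-TZVP//B3LYP-D3(BJ)/def2-SVP in the gas phase of the propanoyl-bearing carbon at carbon path and that of the propanoyl-bearing carbon at nitrogen path lie 0.9 kcal/mol apart, which counts as about the same. The propanoyl-bearing carbon at carbon path and the propanoyl-bearing carbon at nitrogen path lie too close to name a winner.

Next, the transition states. At each of them the reacting atoms form a ring of five atoms, and the carbonyl group on C1 is s-cis. For the bond changes and charges, by bond order is meant the Wiberg bond order in the IAO basis, by charge the IAO charge, at B3LYP-D3(BJ)/def2-SVP. The transition state is early in both paths. The two paths are about the same in the mean share of their change in bond order that the two forming bonds have made and the charge on N9, all at the transition state.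

The difference to note lies in the synchronicity: the synchronicity at the transition state of the propanoyl-bearing carbon at carbon path, 0.88, is larger than that at the transition state of the propanoyl-bearing carbon at nitrogen path, 0.70.

The charges on the three reacting carbons go side by side, path by path. One saddle point shows -0.13 e on C8 at the transition state of the propanoyl-bearing carbon at carbon path, -0.23 e on C1 and -0.06 e on C6. Its rival shows -0.11 e on C8 at the transition state of the propanoyl-bearing carbon at nitrogen path, -0.22 e on C1 and -0.09 e on C6.

Both paths end in the rings drawn above. The reaction energy in electronic energy between the separate, relaxed molecules of the two sides at ωB97M-V/def2-TZVP//B3LYP-D3(BJ)/def2-SVP in the gas phase on the propanoyl-bearing carbon at nitrogen path, -65.1 kcal/mol, and that on the propanoyl-bearing carbon at carbon path, -65.5 kcal/mol, are about the same.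

Back to the barriers for a last check: the barrier in electronic energy above the separated molecules at B3LYP-D3(BJ)/def2-SVP in the gas phase on the propanoyl-bearing carbon at nitrogen path, 2.0 kcal/mol, and that on the propanoyl-bearing carbon at carbon path, 1.5 kcal/mol, are about the same.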